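A: The step is `N(C)(C(=O)C[C@@H](C(=O)N[C@@H](C)C(=O)C(F)(F)F)NC(=O)[C@@H]([OH:4])C(C)(C)C)C.C1CCN(c2cc[n+:9]([C:1](=O)C(C)C)cc2)C1.C(C)([O-:2])=O>>[C:1](C(C)C)([O:4][C@H](C(N[C@@H](CC(=O)N(C)C)C(=O)N[C@@H](C)C(C(F)(F)F)=O)=O)C(C)(C)C)=O.[OH:2]C(=O)C.c1[n:9]ccc(c1)N1CCCC1`. On first sight of it the forecaster thought of an activated cation giving its acyl group to a secondary alcohol, with acetate as the base.

B: Read me the drawing.

A: As drawn, the step is an acyl transfer from an acyl pyridinium ion to an alcohol, with a carboxylate taking the proton. In the substrate, O4 carries H4. In the isobutyryl pyrrolidinopyridinium, C1 is the carbonyl carbon and is bonded to N9, the positively charged ring nitrogen. The acetate offers O2. O4-C1 forms and C1-N9 breaks, while O4-H4 breaks and H4-O2 forms.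

B: What did the forecaster have to go on?

A: The forecaster was shown the structures, the changing bonds, the method and the questions, but no number.

B: What did it make of the barrier?

A: The forecaster pictured a tightly bound ion pair in the gas phase. It reasoned that charge separation could add nothing to the barrier. It expected the addition to be the highest point, with proton transfer and carbon-oxygen bond formation coupled.

B: What should hold the barrier up at all?

A: It thought the pyrrolidine donor would spread the positive charge and would make the acyl group less electrophilic. The isopropyl and tert-butyl groups should also hinder the approach. Both effects should raise the barrier somewhat.

B: And the geometry?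

A: The forecaster reasoned that the cationic acyl group would pull strongly and that acetate would be reasonably basic. It expected O4-C1 to be well developed but incomplete at the saddle point. It expected H4 to be partly transferred, because acetate would have to be engaged before O4 could become nucleophilic enough.

B: What stands behind the calculated values?

A: The origin of both energies and geometries is a neural network potential, OrbMol v2. The potential was built to copy ωB97M-V with def2-TZVPD. Each electronic energy carries a correction from a small network taught on like steps at the potential's target DFT level. The zero is the path's first minimum, in gas-phase electronic energy; in that minimum the molecules form a single complex.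

B: How high is it?

A: This step has an 11.4 kcal/mol barrier. The blind forecast of 13.0 kcal/mol for the barrier lies 1.6 kcal/mol over the calculated value. The barrier counts from a single conformer and arrangement of the partners, and a lower one may exist.

B: And the overall energy?

A: The drawn step carries a reaction energy of -18.4 kcal/mol between the minima at either end, with the products still together as one complex.

B: Now the new ester bond.

A: The saddle point shows an O4-C1 distance of 1.92 Å at the transition state. The forecast of 1.70 Å for O4-C1 is 0.22 Å shorter than the calculated value. The product has O4-C1 at 1.35 Å at the product end of the path.

B: What about the bond to the ring?

A: The reactant shows C1-N9 of length 1.46 Å in the path's first minimum, and the saddle point shows a C1-N9 length of 1.54 Å at the transition state. GFN2-xTB supplied the bond orders, of Wiberg's kind. The saddle point carries an O4-C1 bond order of 0.34 in the transition state and a C1-N9 bond order of 0.81.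

B: And the two bonds to H4?

A: Their bond orders at the saddle point are an H4-O2 bond order of 0.45 and an O4-H4 bond order of 0.37. On the acetate side, the saddle point has H4-O2 at 1.19 Å in the transition structure, and the product has H4-O2 at 1.02 Å at the product end of the path.

B: That leaves the alcohol side.

A: The reactant has an O4-H4 length of 1.00 Å in the path's first minimum, and the saddle point has an O4-H4 length of 1.22 Å at the transition state. The forecast of 1.25 Å for O4-H4 is 0.03 Å longer than the calculated value. Zero-point energy is missing from the electronic energies, and a hydrogen moves in this step. The drawing leaves out a hydrogen bond from the former H4 to N9, present at the end. A hydrogen bond that is not drawn joins a hydrogen on nitrogen that stays on its atom to an oxygen (two bonds from O2) at all three points. At the end of this path the pyridine has left the carbon; a shallow tetrahedral adduct on the way is not ruled out at the reference level.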